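Here is the step as drawn, so read it before anything else: `CC[S+:4]([CH2:2][CH3:6])[CH-:8]c1cccc(C#N)c1>>[CH2:6]=[CH2:2].CC[S:4][CH2:8]c1cccc(C#N)c1`. Start with the sulfur. S4 carries the positive charge and holds three carbons. Two of them belong to ethyl groups, and the third is C8. C8 carries the negative charge, one hydrogen and a benzene ring bearing a cyano group. Now look at the ethyl group that reacts: C2 sits on S4, and its neighbour C6 carries H6. The other ethyl group stays on S4 in the product.

What has to change? H6 moves from C6 to C8, so the H6-C8 bond forms and the H6-C6 bond breaks. The C2-S4 bond breaks as well, and C6-C2 rises to a double bond. As drawn, from left to right, this step is an alpha',beta elimination of a free sulfonium ylide over five centres, the ylide carbon taking the beta hydrogen, giving an alkene and a sulfide.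

So how high is the barrier? Is it one number or several? And how far does that number move when you change the kind of energy, the level or the medium?

You need a convention to begin: unless something else is named, barriers are counted from the reactant at its lowest located minimum and given in electronic energy, in the gas phase, at ωB97M-V/def2-TZVP//B3LYP-D3(BJ)/def2-SVP. On that footing the calculation gives a 24.6 kcal/mol barrier in electronic energy above the reactant at its lowest located minimum at ωB97M-V/def2-TZVP//B3LYP-D3(BJ)/def2-SVP in the gas phase.

Now walk through the kinds of energy, one at a time. Take zero-point energy, and you arrive at a 22.0 kcal/mol barrier in electronic energy with zero-point energy above the reactant at its lowest located minimum at ωB97M-V/def2-TZVP//B3LYP-D3(BJ)/def2-SVP in the gas phase. At B3LYP-D3(BJ)/def2-SVP in the gas phase, electronic energy with zero-point energy in place of electronic energy lowers the barrier, counted from the reactant at its lowest located minimum, by 2.6 kcal/mol.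

The enthalpy of activation is the enthalpy of the saddle point minus that of the reactant, which puts zero-point energy, thermal energy and the pressure-volume term on top of the electronic energy. What do you get for this step? You get a 21.6 kcal/mol barrier in enthalpy above the reactant at its lowest located minimum at ωB97M-V/def2-TZVP//B3LYP-D3(BJ)/def2-SVP in the gas phase. At B3LYP-D3(BJ)/def2-SVP in the gas phase, enthalpy in place of electronic energy lowers the barrier, counted from the reactant at its lowest located minimum, by 3.0 kcal/mol.

Next in line is a 22.8 kcal/mol barrier in free energy (harmonic, 1 atm) above the reactant at its lowest located minimum at ωB97M-V/def2-TZVP//B3LYP-D3(BJ)/def2-SVP in the gas phase. At B3LYP-D3(BJ)/def2-SVP in the gas phase, free energy (harmonic, 1 atm) in place of electronic energy lowers the barrier, counted from the reactant at its lowest located minimum, by 1.8 kcal/mol. Treat the low modes differently and you reach a 22.6 kcal/mol barrier in free energy (low modes after Grimme, 1 atm) above the reactant at its lowest located minimum at ωB97M-V/def2-TZVP//B3LYP-D3(BJ)/def2-SVP in the gas phase. At B3LYP-D3(BJ)/def2-SVP in the gas phase, free energy (low modes after Grimme, 1 atm) in place of electronic energy lowers the barrier, counted from the reactant at its lowest located minimum, by 2.0 kcal/mol. And the standard state? Here you find a 22.8 kcal/mol barrier in free energy (harmonic, 1 M) above the reactant at its lowest located minimum at ωB97M-V/def2-TZVP//B3LYP-D3(BJ)/def2-SVP in the gas phase, and beside it a 22.6 kcal/mol barrier in free energy (low modes after Grimme, 1 M) above the reactant at its lowest located minimum at ωB97M-V/def2-TZVP//B3LYP-D3(BJ)/def2-SVP in the gas phase.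

Now keep the geometries and swap the method. The barrier in electronic energy above the reactant at its lowest located minimum in the gas phase, always with the saddle point and the minima on both sides as optimised at B3LYP-D3(BJ)/def2-SVP, comes to 15.0 kcal/mol at B3LYP-D3(BJ)/def2-SVP, 16.8 kcal/mol at B3LYP/6-31G(d), 15.6 kcal/mol at B3LYP-D3(BJ)/6-31G(d), 24.1 kcal/mol at ωB97X-D/def2-TZVP and 24.6 kcal/mol at ωB97M-V/def2-TZVP. How does each step away from the geometry's own level look? In electronic energy in the gas phase, the change from B3LYP-D3(BJ)/def2-SVP to B3LYP/6-31G(d)//B3LYP-D3(BJ)/def2-SVP raises the barrier, counted from the reactant at its lowest located minimum, by 1.8 kcal/mol. Next, in electronic energy in the gas phase, the change from B3LYP-D3(BJ)/def2-SVP to B3LYP-D3(BJ)/6-31G(d)//B3LYP-D3(BJ)/def2-SVP moves the barrier, counted from the reactant at its lowest located minimum, by 0.6 kcal/mol: the two values count as about the same. And finally, in electronic energy in the gas phase, the change from B3LYP-D3(BJ)/def2-SVP to ωB97X-D/def2-TZVP//B3LYP-D3(BJ)/def2-SVP raises the barrier, counted from the reactant at its lowest located minimum, by 9.1 kcal/mol.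

Last, put a continuum around the molecule. How far does the barrier move? At B3LYP-D3(BJ)/def2-SVP, in electronic energy, a conductor-like polarizable continuum model of acetonitrile in place of the gas phase raises the barrier, counted from the reactant at its lowest located minimum, by 2.7 kcal/mol. Next to it, at B3LYP-D3(BJ)/def2-SVP, in electronic energy, the SMD (solvation model based on density) continuum model of acetonitrile in place of the gas phase raises the barrier, counted from the reactant at its lowest located minimum, by 2.9 kcal/mol. The remaining two models complete the set. At B3LYP-D3(BJ)/def2-SVP, in electronic energy, a conductor-like polarizable continuum model of toluene in place of the gas phase raises the barrier, counted from the reactant at its lowest located minimum, by 1.4 kcal/mol. Likewise, at B3LYP-D3(BJ)/def2-SVP, in electronic energy, the SMD (solvation model based on density) continuum model of toluene in place of the gas phase raises the barrier, counted from the reactant at its lowest located minimum, by 1.5 kcal/mol.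

And where does the step lead? The step ends with a -21.0 kcal/mol reaction energy in electronic energy between the minima at the two ends of the path at B3LYP-D3(BJ)/def2-SVP in the gas phase. The reaction has a -20.2 kcal/mol reaction energy in electronic energy between the minima at the two ends of the path at ωB97M-V/def2-TZVP//B3LYP-D3(BJ)/def2-SVP in the gas phase.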